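Take nothing on trust, and begin at the reactant end of the path, where no bond has started to change: `CO[C:3](=[O:7])[CH-:8][N+:1]#[C:4]c1ccc(C)cc1>>CO[c:3]1[o:7][c:4](-c2ccc(C)cc2)[n:1][cH:8]1`.

The step drawn here, read from left to right, is a ring closure of a C-acyl nitrile ylide to an oxazole.

Read the left side atom by atom. C8 carries one hydrogen and the formal negative charge, and it is bonded to the ester carbon C3 and to N1. N1 carries the formal positive charge and is triple-bonded to C4. C4 bears the methyl-substituted benzene ring. C3 bears the methoxy group and is double-bonded to O7.

Now check the right side against that list. O7 is bonded to C4, and C4-O7 is the one new bond as drawn. The drawn product holds a five-membered ring. In the drawing, C8-C3 rises to a double bond and C3-O7 drops to a single bond. C4-N1, drawn triple on the left, stands in the ring on the right. Do the groups move? As drawn, the methoxy group stays on C3, the benzene ring stays on C4, and C8 keeps its hydrogen. The formal charges on C8 and N1 are gone on the right side.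

Distances and energies have to come from the calculation. Throughout, by bond order is meant the Wiberg bond order in the IAO basis, by charge the IAO charge. What follows is electronic energy at B3LYP-D3(BJ)/def2-SVP in the gas phase, with each barrier counted from the minimum at the reactant end of the path, wherever nothing else is named.

The bond to watch is C4-O7. How far apart do C4 and O7 stand close to the start of the stretch, and what does that point cost?

The point at 3% of the stretch of the path in which the bonds change has an electronic energy at B3LYP-D3(BJ)/def2-SVP in the gas phase of 5.5 kcal/mol above the minimum at the reactant end of the path, with 2.55 Å for C4-O7 (bond order 0.10).

How high is the whole climb? The calculation finds a 6.9 kcal/mol barrier above the minimum at the reactant end of the path, in electronic energy at B3LYP-D3(BJ)/def2-SVP in the gas phase. Beside it stands a 6.6 kcal/mol barrier above the minimum at the reactant end of the path, in electronic energy at ωB97M-V/def2-TZVP//B3LYP-D3(BJ)/def2-SVP in the gas phase.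

The path runs in one stage.

Where does the transition state lie?

Judged by how far the bond change has come at the transition state, 18% (under 40% early, over 60% late), the transition state is early; the per cent of the stretch says where it lies on the way, which is another measure.

Turn back to C4-O7, the new bond of the drawing. Where along the stretch is it midway through its change?

C4-O7 reaches half of its change at 64% of the stretch of the path in which the bonds change.

What do C4 and O7 show at a point further on, and where does the energy stand there?

The point at 75% of the stretch of the path in which the bonds change has an electronic energy at B3LYP-D3(BJ)/def2-SVP in the gas phase of 2.1 kcal/mol below the minimum at the reactant end of the path, with 1.75 Å for C4-O7 (bond order 0.69).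

At 75% of that stretch the path is not yet at its end: the energy there lies 20.4 kcal/mol above the minimum at the product end of the path. The calculation has a reaction energy that comes to -22.5 kcal/mol between the minima at the two ends of the path, in electronic energy at B3LYP-D3(BJ)/def2-SVP in the gas phase.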